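Student: How high is the barrier when `CCC(C)C(C)=O` splits into an alkene and an aldehyde through a ring of four reacting atoms, and what does the saddle point look like?

Let me begin with what the forecaster could see, and what not. It had the drawn structures, the list of bonds that change, the method and the medium. It had no energy, no length and no bond order from the calculation. The labelled reaction is `C[C:2](=O)[CH:1](C)[CH2:3]C>>C/[CH:3]=[CH:1]/C.C[CH:2]=O`. Read it slowly. C2 is the carbonyl carbon, with its oxygen and a methyl group. C1 is the neighbouring carbon, which bears a methyl group of its own. C3 is the next carbon along the chain, and H3 is one of its hydrogens. In the step, C3-H3 breaks and C2-H3 forms, so the hydrogen moves from the chain to the carbonyl carbon. C1-C2 breaks, and the molecule falls into two parts. C1-C3 rises to a double bond. The parts are the alkene `C/[CH:3]=[CH:1]/C` and the aldehyde `C[CH:2]=O`. The reacting atoms H3, C3, C1 and C2 form a ring of four atoms at the transition state.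

Now the reasoning from the structures alone. The forecaster reasoned that a hydrogen handed over within so small a ring is poorly set up in its orbitals and bent at awkward angles. It therefore expected a very high barrier, one that should approach the cost of simply pulling a bond apart. The forecaster judged that the methyl groups on C1, C3 and C2 would trim that cost only slightly. The forecaster argued that trading two single bonds for one pi bond and one new single bond should cost energy overall. From an energy-consuming step with such a ring it expected a late transition state, displaced toward the products. In the forecaster's view C1-C2 should be stretched well beyond a normal single bond at that point, and C2-H3 should already be fairly well formed.

Then to the calculation, one item at a time, starting with geometry. Take the carbon-carbon bond that must go. The optimised reactant has C1-C2 measuring 1.53 Å at the reactant end of the path, and the saddle point has C1-C2 measuring 1.74 Å at the transition state. On that distance, the forecast of 2.20 Å for C1-C2 came out 0.46 Å too long.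

Next comes the hydrogen's new bond. The computed structures show C2-H3 measuring 1.23 Å, against C2-H3 measuring 1.12 Å at the product end of the path. The blind forecast of 1.40 Å for C2-H3 at the transition state came out 0.17 Å too long. For the bond that the hydrogen leaves, the same structures have C3-H3 measuring 1.10 Å at the reactant end of the path and C3-H3 measuring 1.70 Å at the transition state.

Lengths tell only part of how far a bond has come, and bond orders tell the rest. A word on definitions: charges are IAO charges and bond orders are Wiberg bond orders in the IAO basis, at B3LYP-D3(BJ)/def2-SVP. In these terms, C3-H3 stands at 78% of its change in bond order at the transition state, and C2-H3 stands at 71% of its change in bond order. For the carbon-carbon bond, C1-C2 stands at 32% of its change in bond order. Pair by pair, at the transition state, C2-H3 is further along than C1-C2, and at the transition state, C1-C2 is less advanced than C3-H3. The motion across the saddle point belongs to a single imaginary frequency of 980i cm-1, and in it C3-H3 makes up 68% of the stretching of the three forming and breaking bonds in the imaginary mode. Over the whole set, on average the three forming and breaking bonds stand at 60% of their change in bond order at the transition state. As to where the saddle point lies between the two ends, the blind forecast that the transition state would be late holds: this is a late transition state.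

That leaves your question about height. The convention comes in here: unless something else is named, an energy here is an electronic energy at M06-2X/def2-TZVP on geometries from B3LYP-D3(BJ)/def2-SVP in the gas phase, and a barrier is counted from the minimum at the reactant end of the path. The fragmentation itself has a reaction energy of 25.1 kcal/mol in electronic energy between the minima at the two ends of the path at M06-2X/def2-TZVP//B3LYP-D3(BJ)/def2-SVP in the gas phase. The climb to the four-atom ring is a barrier in electronic energy above the minimum at the reactant end of the path at M06-2X/def2-TZVP//B3LYP-D3(BJ)/def2-SVP in the gas phase that comes to 78.4 kcal/mol. Set against that number, the blind forecast of 80.0 kcal/mol for the barrier in electronic energy above the minimum at the reactant end of the path at M06-2X/def2-TZVP//B3LYP-D3(BJ)/def2-SVP in the gas phase came out 1.6 kcal/mol too high, which counts as a hit.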